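The forecaster could see the structures, the bonds that change, the level, the medium and the quantities asked for; it could see no number of the calculation. The reaction as drawn is `C1N(CCN(CC(=O)N(C)c2[cH:4][cH:8][c:6](cc2)N[C@@H](c2ccccc2)c2c(O)[nH]c3c2ccc(C(OC)=O)c3)C1)C.[CH3:7]>>[nH]1c(O)c([C@H](c2ccccc2)N[C:6]2[C@@H:8]([CH3:7])[CH:4]C(N(C(=O)CN3CCN(CC3)C)C)=CC=2)c2c1cc(cc2)C(OC)=O`. The change drawn is an addition of a small carbon radical to a carbon of a six-membered aromatic ring. The substrate carries a benzene ring with two nitrogen substituents in para positions: C6 bears the secondary amino nitrogen, and the carbon para to C6 bears the amide nitrogen. C8 stands in the ring between C6 and C4. The methyl radical brings in C7, and C8-C7 forms. In the product, C8 carries a hydrogen and the methyl group, and the unpaired electron is drawn on C4. C8-C4 becomes single, and so does C6-C8.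

The forecaster pictured a product radical with the unpaired electron spread over C4 and the other positions ortho and para to C8. It reasoned that a strong new carbon-carbon bond would offset the cost of disturbing the aromatic ring. The forecaster expected an exothermic step and therefore an early transition state with a long forming bond. The forecaster assumed a somewhat higher barrier for addition to simple benzene. Better spin delocalisation in the product should lower that value slightly, and dispersion attraction between the radical and this large, polarisable molecule should do the same. For C8-C7, the forecaster reasoned from the distances typical of such early additions.

The next question is how high the barrier stands. The zero is the separate molecules, with gas-phase electronic energy. A neural network potential named OrbMol v2 supplied geometries and energies. This step has a 7.6 kcal/mol barrier; the blind guess of 8.0 kcal/mol for the barrier lies 0.4 kcal/mol over the calculated value. The overall balance of the step is a reaction energy of -18.3 kcal/mol between the isolated, relaxed molecules of both sides. The barrier belongs to a single starting conformer.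

The geometry comes next, with the ring bonds at C8. The ring shows a C8-C4 length of 1.39 Å at the path's reactant end and C6-C8 measuring 1.40 Å at the reactant end. The same pair appears with a C8-C4 distance of 1.41 Å at the saddle and C6-C8 measuring 1.42 Å in the transition state. That pair then shows C8-C4 measuring 1.50 Å in the path's last minimum and C6-C8 measuring 1.50 Å in the path's last minimum. The new bond stands with a C8-C7 distance of 1.54 Å at the product end. The remaining question concerns this bond at the saddle point, which has a C8-C7 length of 2.18 Å in the transition state; the guess of 2.29 Å for C8-C7 is 0.11 Å longer than the calculated value. The potential mimics ωB97M-V/def2-TZVPD. To match DFT on like steps, the energy of the separated reactants was raised by four tenths of a kcal/mol.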